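Bonds to make and break, by atom label, starting from the drawn reaction: `Cl/[CH:2]=[CH:5]/[CH:8]=[CH2:6].N#C[C:3]#[C:7]C#N>>N#C[C:3]1=[C:7](C#N)[C@H:2](Cl)[CH:5]=[CH:8][CH2:6]1`.

The step drawn here, read from left to right, is a Diels-Alder reaction with an alkyne as the dienophile.

Two bonds form: C6-C3 and C2-C7. Both are new carbon-carbon single bonds, and neither replaces a bond that is lost outright, because no atom leaves and no connection is cut. The multiple bonds are what change. C5-C2 drops to a single bond, and C6-C8 drops to a single bond. C8-C5 rises to a double bond. C3-C7 goes from a triple to a double bond.

The left side has two molecules. The diene `[CH2:6]=[CH:8]/[CH:5]=[CH:2]/Cl` is an open chain of four carbons, with C2 and C6 as its ends. C2 carries the chlorine, C6 is a bare methylene end, and the double bond at C2 is drawn trans. The alkyne `N#C[C:3]#[C:7]C#N` is dicyanoacetylene, with C3 and C7 as its triple-bonded carbons and one cyano group on each.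

The right side has one molecule, `N#C[C:3]1=[C:7](C#N)[C@H:2](Cl)[CH:5]=[CH:8][CH2:6]1`, a six-membered carbon ring with two double bonds. The two cyano groups stand on neighbouring ring carbons, C3 and C7. C6 is a ring methylene. C2 is a stereocentre carrying chlorine and hydrogen, drawn as a single configuration.

In this class two molecules become one; the level is B3LYP-D3(BJ)/def2-SVP in the gas phase, for geometries and harmonic frequencies too; the two reaction energies told here are taken between the separate, relaxed molecules of the two sides, as the product side's energy less the reactant side's; 298.15 K, every species an ideal gas at 1 atm.

This step has an electronic reaction energy of -64.8 kcal/mol; in free energy it stands at -48.7 kcal/mol: a correction of +16.1 kcal/mol.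

The entropy term alone comes to +13.1 kcal/mol: the product is one molecule where two moved and turned freely, and that motion is now vibration; the rest of the correction, +3.0 kcal/mol, is zero-point energy and thermal enthalpy.

Whatever the class, over 22,021 computed steps in which two molecules become one, the largest with 28 non-hydrogen atoms, +18.1 kcal/mol is the median correction, and from +16.1 kcal/mol to +19.7 kcal/mol lie four in five; for a step whose class is not counted, that gives: electronic reaction energy plus 18.1 kcal/mol, margin 2.0 kcal/mol. The margin is too narrow for some kinds of joining, though, whose correction is only about 15 kcal/mol.

Narrowed to this class (121 counted steps) the median correction is +16.6 kcal/mol and four in five fall between +15.6 kcal/mol and +19.0 kcal/mol; this step's own correction lies inside that range.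

The class's rule gives a further step's reaction energy in free energy as its electronic reaction energy plus 16.6 kcal/mol, give or take 2.4 kcal/mol, that range's farthest reach from its median; such a margin covers the correction alone and says nothing of how accurate either reaction energy is.

Here the rule by the count of molecules yields -46.7 kcal/mol and the calculation -48.7 kcal/mol: a gap of 2.0 kcal/mol, inside that rule's margin of 2.0 kcal/mol.

The class's rule yields -64.8 kcal/mol plus 16.6 kcal/mol, that is -48.2 kcal/mol, and leaves 0.5 kcal/mol to the computed -48.7 kcal/mol: inside the class's margin of 2.4 kcal/mol; the nearer estimate is the class's.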